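`O=[C:4]=[CH:1]F.Fc1cc(F)cc([CH:3]=[O:8])c1>>O=[C:4]1[C@H:1](F)[C@H:3](c2cc(F)cc(F)c2)[O:8]1`

`O=[C:4]=[CH:1]Cl.Fc1cc(F)cc([CH:3]=[O:8])c1>>O=[C:4]1[C@@H:1](Cl)[C@@H:3](c2cc(F)cc(F)c2)[O:8]1`

Each of the two reactions drawn here, read from left to right, is a [2+2] cycloaddition of a ketene with a carbonyl compound to a beta-lactone.

What stays the same in both reactions is the aldehyde: a benzene ring with two fluorines, each meta to the ring carbon that holds the aldehyde group. The aldehyde carbon C3 is double-bonded to O8 and carries one hydrogen. The partner in the fluoro member and in the chloro member is a ketene. Its central carbon C4 is double-bonded to an oxygen and to C1, and C1 carries one hydrogen and one halogen. The bond changes are the same in both members. C1-C3 forms, joining the end carbon of the ketene to the aldehyde carbon, and C4-O8 forms, joining the central carbon of the ketene to the aldehyde oxygen. C1-C4 drops to a single bond and C3-O8 drops to a single bond; no bond is drawn as breaking. The one change is the halogen on C1: fluorine in the fluoro member, chlorine in the chloro member. That halogen stands directly on a reacting atom, one that gains a bond, and it stays there in the product. Each product holds a four-membered ring of three carbons and one oxygen. In it C4 keeps its outer oxygen, C1 keeps its halogen and hydrogen, and C3 carries the difluorophenyl ring and its hydrogen.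

Every barrier below is an electronic energy at B3LYP-D3(BJ)/def2-SVP; at 1.0 kcal/mol or less a gap counts as too close to call; the geometries come from the gas phase for both media; either member's barrier starts from the separated molecules.

The fluoro member comes to a barrier of 8.1 kcal/mol in the gas phase, the chloro member to one of 13.1 kcal/mol; the fluoro member's is the lower by 5.0 kcal/mol.

In a conductor-like polarizable continuum model of acetonitrile one finds a barrier of 8.8 kcal/mol for the fluoro member and of 13.1 kcal/mol for the chloro member; the gap is 4.3 kcal/mol, and the lower barrier is the fluoro member's.

Set against the gas phase, the conductor-like model of acetonitrile moves the fluoro member's barrier by +0.7 kcal/mol and the chloro member's by 0.0 kcal/mol; with its sign, as the chloro member's barrier less the fluoro member's, the gap reads +5.0 kcal/mol and then +4.3 kcal/mol: a move of 0.7 kcal/mol.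

Across 455 counted pairs of 355 reactions in this class, 0.9 kcal/mol is the median size of a barrier's move and 0.7 kcal/mol that of a gap's; eight of ten gaps move by 1.5 kcal/mol or less; among the 332 pairs with a called gap in the gas phase the order is the same in the conductor-like model of acetonitrile for 306, the other way round for 5 and too close to call for 21; this pair is one of those counted.

Should a further pair of this class come up, the estimate of the gap in the conductor-like model of acetonitrile is the gap in the gas phase, to within 1.5 kcal/mol in eight cases of ten; a barrier by itself moves by 0.9 kcal/mol in the median, more than a gap (0.7 kcal/mol) but less than twice as far; these numbers are on the change of medium alone, not on how true the continuum model is.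

The gap of this pair moves by 0.7 kcal/mol, which lies within the 1.5 kcal/mol that covers eight cases of ten; the order of the two holds, with the fluoro member the lower in the gas phase as in the conductor-like model of acetonitrile.

How often such an estimate holds was counted on some computed cases of the class; for further cases it may hold less often.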